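`O[c:8]1[cH:2][n:5][nH][c:6]1O`

Student: What does a second hydroxy group on C8 do to the barrier of this ring closure?

Start with the structures as drawn. The hydroxy member is `O[c:8]1[cH:2][n:5][nH][c:6]1O>>O[C:8]1=[CH:2][N:5]2N[C@:6]21O`, and the hydrogen member is `O[c:6]1[nH][n:5][cH:2][cH:8]1>>O[C:6]12N[N:5]1[CH:2]=[CH:8]2`. In both, C6 carries a hydroxy group and stands between the ring nitrogen that bears hydrogen and C8. The new bond C6-N5 forms, which closes a ring of three atoms fused to a ring of four. The varied group sits on C8, next to C6, an atom of the new bond.

From the structures alone, a forecaster expected the barrier to be high for both members. The forecaster reasoned that two neighbouring hydroxy groups on the flat ring would repel each other through their lone pairs, and that this repulsion would be relieved once C6 becomes tetrahedral. It reasoned also that an oxygen on C8 would push electron density toward C6 and would ease the distortion there. The forecaster thought that the group would end up as an enol on the retained double bond, and that this comfort should be felt in part already at the transition state.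

Now to the energies: energies are given in electronic energy at ωB97M-V/def2-TZVP//B3LYP-D3(BJ)/def2-SVP in the gas phase, unless something else is named, and a barrier is counted from the minimum at the reactant end of the path. The calculation finds that the barrier in electronic energy above the minimum at the reactant end of the path at ωB97M-V/def2-TZVP//B3LYP-D3(BJ)/def2-SVP in the gas phase of the hydroxy member and that of the hydrogen member lie 0.8 kcal/mol apart, which counts as about the same. On the order of the two barriers: the blind forecast that the hydroxy member would have the lower barrier does not hold: the barrier in electronic energy above the minimum at the reactant end of the path at ωB97M-V/def2-TZVP//B3LYP-D3(BJ)/def2-SVP in the gas phase for the hydrogen member, 91.6 kcal/mol, and that for the hydroxy member, 92.4 kcal/mol, are about the same.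

Next, look at each transition state, for which charges are IAO charges and bond orders are Wiberg bond orders in the IAO basis, at B3LYP-D3(BJ)/def2-SVP. The bond to ask about is C6-N5. The calculation finds that the share of its change in bond order that C6-N5 has made at the transition state of the hydrogen member, 47%, is larger than that at the transition state of the hydroxy member, 39%. Along the path, the transition state of the hydroxy member is early, and the transition state of the hydrogen member is central. At the nitrogen end of that bond, the charge on N5 at the transition state of the hydrogen member, -0.38 e, and that at the transition state of the hydroxy member, -0.38 e, are about the same. At the carbon end the calculation gives 0.44 e on C6 at the transition state of the hydroxy member and 0.46 e on C6 at the transition state of the hydrogen member. As for where the step ends, the reaction energy in electronic energy between the minima at the two ends of the path at ωB97M-V/def2-TZVP//B3LYP-D3(BJ)/def2-SVP in the gas phase for the hydroxy member, 70.2 kcal/mol, is lower than that for the hydrogen member, 77.2 kcal/mol.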